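`c1(Cl)cc(c(cc1N)OC)C(N[C@H]1C[C@H]2C[C@@H](c3ccccc3)C[N:8]2[C@@H](C)C1)=O.C[CH2:6][Br:5]`

Take the two bonds N8-C6 and C6-Br5 in this reaction: `c1(Cl)cc(c(cc1N)OC)C(N[C@H]1C[C@H]2C[C@@H](c3ccccc3)C[N:8]2[C@@H](C)C1)=O.C[CH2:6][Br:5]>>COc1cc(N)c(Cl)cc1C(=O)N[C@H]1C[C@H]2C[C@@H](c3ccccc3)C[N@+:8]2([CH2:6]C)[C@@H](C)C1.[Br-:5]`. N8-C6 forms and C6-Br5 breaks. The change drawn is an SN2 attack on an alkyl halide by a tertiary amine.

What do you see around the reacting atoms? Look at the substrate. It holds a five-membered ring fused to a six-membered ring, with a phenyl group on the five-membered ring and an amide group on the six-membered ring. The amide carbonyl carbon is joined to a benzene ring that bears methoxy, amino and chloro groups. N8 is one of the two atoms shared by the fused rings, and it has three carbons on it: a methylene carbon, the other shared atom, and a carbon that bears a methyl group. Now the bromoethane: C6 carries a methyl group, two hydrogens and Br5. In the product, N8 has four carbons on it and a formal positive charge, and Br5 stands alone as bromide.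

So what is open? How long are N8-C6 and C6-Br5 at the saddle point? And how high does the barrier lie?

Take the lengths, and begin with two reference values: the computation gives C6-Br5 of length 1.96 Å at the reactant end and N8-C6 measuring 1.52 Å at the product end. The optimised structure between them shows lengths of 2.09 Å for N8-C6 and 2.55 Å for C6-Br5 at the saddle point.

What about the bonding itself? Here, GFN2-xTB yielded charges and Wiberg bond orders. You read an N8-C6 bond order of 0.32 in the transition state and a C6-Br5 bond order of 0.52.

Which partner gives electrons? The substrate has given up charge at the transition state, and the bromoethane has taken up charge at the transition state.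

Now the height of the step. The measure is gas-phase electronic energy, from the complex of both partners, except where stated. Energies and geometries were computed with a neural network potential, OrbMol v2. For this step the calculation comes to a barrier of 35.1 kcal/mol. The barrier is that of a single initial conformer. The potential approximates ωB97M-V/def2-TZVPD.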